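In the drawn reaction `c1ccc([CH:9]=[N+:5]=[N-:3])cc1.C[C:4]#[CH:7]>>C[C:4]1=[CH:7][N:3]=[N:5][C@@H:9]1c1ccccc1`, the diazo carbon C9 carries a phenyl group and a hydrogen. The alkyne carbon C4 carries a methyl group, and C7 carries a hydrogen. The second member keeps the alkyne and puts a methoxycarbonyl group on C9, in `COC(=O)[CH:9]=[N+:5]=[N-:3]`. The varied group therefore stands directly on an atom that gains a bond. Two bonds form, C9-C4 and N3-C7, and the product ring has five atoms.

What should the change on C9 do to the barrier? The forecaster reasoned that the occupied frontier orbital of the diazo compound would control a reaction with so plain an alkyne. It reasoned that the ester group would pull electron density out of C9 and weaken that interaction. The phenyl group was thought to raise the occupied orbital and make C9 more nucleophilic. The forecaster expected the phenyl member to have the lower barrier and put a size on the gap.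

Energies are given in electronic energy at ωB97M-V/def2-TZVP//B3LYP-D3(BJ)/def2-SVP in the gas phase and a barrier is counted from the separated molecules, unless something else is named. The blind forecast that the phenyl member would have the lower barrier holds: the barrier in electronic energy above the separated molecules at ωB97M-V/def2-TZVP//B3LYP-D3(BJ)/def2-SVP in the gas phase for the methoxycarbonyl member, 21.0 kcal/mol, is higher than that for the phenyl member, 18.0 kcal/mol. As for the size of the gap, the blind forecast of 2.0 kcal/mol for the gap by which the phenyl member would lie below the other, both barriers taken in electronic energy above the separated molecules at ωB97M-V/def2-TZVP//B3LYP-D3(BJ)/def2-SVP in the gas phase, came out 1.0 kcal/mol too small, which counts as a hit. In the calculation, the barrier in electronic energy above the separated molecules at ωB97M-V/def2-TZVP//B3LYP-D3(BJ)/def2-SVP in the gas phase of the methoxycarbonyl member lies 3.0 kcal/mol above that of the phenyl member.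

What do the two transition states look like? The charges are IAO charges and the bond orders are of Wiberg's kind, in the IAO basis, at B3LYP-D3(BJ)/def2-SVP. The transition state is early in both members. The group stands on C9, and the bond to ask about next is C9-C4, with its partner N3-C7. At the transition state of the phenyl member, C9-C4 and N3-C7 are about equally far along, and at the transition state of the methoxycarbonyl member, C9-C4 and N3-C7 are about equally far along.

How do the two members compare at that point? The two members are about the same in the share of its change in bond order that C9-C4 has made, the share of its change in bond order that N3-C7 has made, the charge on C4 and the charge on C7, all at the transition state. The charges on C9 and N3 remain. On C9, which bears the varied group, the charge on C9 at the transition state of the methoxycarbonyl member, -0.19 e, is more negative than that at the transition state of the phenyl member, -0.13 e. On the terminal nitrogen N3, the charge on N3 at the transition state of the methoxycarbonyl member, -0.05 e, is more positive than that at the transition state of the phenyl member, -0.08 e.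

Where does the step end? The products are `CC1=CN=N[C@@H]1c1ccccc1` and `COC(=O)[C@@H]1N=NC=C1C`, and for these the reaction energy in electronic energy between the separate, relaxed molecules of the two sides at ωB97M-V/def2-TZVP//B3LYP-D3(BJ)/def2-SVP in the gas phase for the methoxycarbonyl member, -47.5 kcal/mol, is higher than that for the phenyl member, -52.3 kcal/mol.

For the second pair of barriers, the barrier in electronic energy above the separated molecules at B3LYP-D3(BJ)/def2-SVP in the gas phase for the methoxycarbonyl member, 16.6 kcal/mol, is higher than that for the phenyl member, 14.5 kcal/mol.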